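`O=C1CC[N+:5](=[CH2:8])[N-:6]1.C[CH:2]=[CH2:4]>>C[C@@H:2]1[N:6]2C(=O)CC[N:5]2[CH2:8][CH2:4]1`

`O=C1CC[N+:5](=[CH2:8])[N-:6]1.CNC(=O)[CH:2]=[CH2:4]>>CNC(=O)[C@@H:2]1[N:6]2C(=O)CC[N:5]2[CH2:8][CH2:4]1`

The two reactions shown share their class: either one, taken from left to right as drawn, is a 1,3-dipolar cycloaddition of an azomethine imine to an alkene.

One group separates the two reactions: C2 bears a methyl group in the methyl member and a methylcarbamoyl group in the methylcarbamoyl member. Two molecules stand on the left-hand side of each reaction. The azomethine imine `[CH2:8]=[N+:5]1CCC(=O)[N-:6]1` is common to both members: a five-membered ring that holds two adjacent nitrogen atoms and a carbonyl group, with an exocyclic methylene group on the positively charged nitrogen. In it, N5 carries the positive charge and the double bond to the methylene carbon C8, while N6 carries the negative charge. The other molecule is the alkene, `[CH2:4]=[CH:2]C` in the methyl member and `[CH2:4]=[CH:2]C(=O)NC` in the methylcarbamoyl member, with its double bond between C2 and the terminal carbon C4. The right-hand side is one neutral bicyclic molecule, `C[C@H:2]1[CH2:4][CH2:8][N:5]2CCC(=O)[N:6]12` in the methyl member and `CNC(=O)[C@H:2]1[CH2:4][CH2:8][N:5]2CCC(=O)[N:6]12` in the methylcarbamoyl member, with two five-membered rings that share a nitrogen-nitrogen bond. Two bonds form, C8-C4 and N6-C2. C8-N5 drops to a single bond, as does C4-C2, and the formal charges on N5 and N6 are gone. The changed group sits on an atom whose bonds change: on the left-hand side C2 is an alkene carbon, and on the right-hand side it is a ring carbon bonded to N6 and C4.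

Lower means further towards the negative; at 1.0 kcal/mol or less apart, two reaction energies are too close to call; structures are not part of the comparison: reactants and products are those optimised at B3LYP-D3(BJ)/def2-SVP for both levels; the reaction energies compared are electronic ones, for the gas phase; one definition serves both members: right-hand side less left-hand side, taken between the separate, relaxed molecules of the two sides.

The methyl member has a reaction energy of -43.9 kcal/mol at M06-2X/def2-TZVP, the methylcarbamoyl member one of -46.3 kcal/mol; the difference comes to 2.4 kcal/mol, and the lower value belongs to the methylcarbamoyl member.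

The reaction energies at ωB97M-V/def2-TZVP are -46.7 kcal/mol (the methyl member) and -49.5 kcal/mol (the methylcarbamoyl member): a difference of 2.8 kcal/mol, and the methylcarbamoyl member lies lower.

Subtracting the methyl member's reaction energy from the methylcarbamoyl member's gives the energy of a formal exchange: the methylcarbamoyl member's reaction forwards, the methyl member's backwards.

As the level changes, the methyl member's reaction energy shifts by -2.8 kcal/mol, the methylcarbamoyl member's by -3.2 kcal/mol; with its sign, the difference is -2.4 kcal/mol before and -2.8 kcal/mol after the change, 0.4 kcal/mol apart.

For 288 counted pairs from 303 reactions of the class, a reaction energy shifts by 2.9 kcal/mol in the median, a difference by 0.2 kcal/mol (sizes only); eight in ten differences change by 0.5 kcal/mol at most; for the 196 pairs that can be ranked at M06-2X/def2-TZVP, the ranking at ωB97M-V/def2-TZVP is the same in 187, reversed in none and too close to call in 9; the pairs counted for the class include this pair.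

For a pair of the class that was not counted, estimate the difference at ωB97M-V/def2-TZVP by the one at M06-2X/def2-TZVP; eight times out of ten the two lie within 0.5 kcal/mol; the ranking is kept in 187 of 196 ranked pairs; one reaction energy alone shifts by 2.9 kcal/mol in the median, at least double the 0.2 kcal/mol of a difference; whether either level is right in itself, these counts do not say.

For this pair the rule is off by 0.4 kcal/mol, a miss within the 0.5 kcal/mol that covers eight pairs in ten; and the methylcarbamoyl member keeps the lower reaction energy from M06-2X/def2-TZVP to ωB97M-V/def2-TZVP.

How often such an estimate holds was counted on some computed cases of the class; for further cases it may hold less often.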